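`O=[C:6]=[C:8](F)F.C[Si](C)(C)[C:2]#[C:5]C(F)(F)F`

Let us stand at the board and change one thing only: the group on C2. In one member it is trimethylsilyl, in the other trifluoromethoxy, and the rest of both reactions stays as drawn. We write the trimethylsilyl member out in full, with its labels: `O=[C:6]=[C:8](F)F.C[Si](C)(C)[C:2]#[C:5]C(F)(F)F>>C[Si](C)(C)[C:2]1=[C:5](C(F)(F)F)[C:8](F)(F)[C:6]1=O`. The trifluoromethoxy member brings `FC(F)(F)[C:5]#[C:2]OC(F)(F)F` to the very same partner, `O=[C:6]=[C:8](F)F`. Reading the drawing, two bonds form: C8-C5 and C6-C2. C8-C6 drops to a single bond, and C2-C5 is drawn triple on the left and double on the right. The product `C[Si](C)(C)C1=C(C(F)(F)F)C(F)(F)C1=O` carries a four-membered ring.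

Where does the change sit? On C2 itself, an atom that gains a bond, while the trifluoromethyl group on C5 is common to both members. What does the swap do to the barrier? At each transition state, how far has each new bond come, and how evenly? Where does each path end?

We begin with energies, and one convention covers them: energies are given in electronic energy at ωB97M-V/def2-TZVP//B3LYP-D3(BJ)/def2-SVP in the gas phase and a barrier is counted from the complex of the two partners, unless something else is named. In the calculation, going from the trifluoromethoxy member to the trimethylsilyl member lowers the barrier in electronic energy above the complex of the two partners at ωB97M-V/def2-TZVP//B3LYP-D3(BJ)/def2-SVP in the gas phase by 4.1 kcal/mol, from 17.0 kcal/mol to 12.9 kcal/mol.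

Now we open up each transition state. The bond orders are of Wiberg's kind, in the IAO basis, at B3LYP-D3(BJ)/def2-SVP. The changed group stands on C2. The bond to take up now is C6-C2, the one that atom gains. How far has it come in each member? In the computed structures, the share of its change in bond order that C6-C2 has made at the transition state of the trimethylsilyl member, 41%, is larger than that at the transition state of the trifluoromethoxy member, 31%.

Each member can also be read by itself. Of its two new bonds, which has come further? At the transition state of the trimethylsilyl member, C6-C2 is further along than C8-C5, and C6-C2 is further along than C8-C5 at the transition state of the trifluoromethoxy member.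

Then there is the other forming bond, C8-C5, which joins the carbon with two fluorines to the carbon bearing the trifluoromethyl group, and there is the evenness of the two bonds. For these, the two members are about the same in the share of its change in bond order that C8-C5 has made and the synchronicity, all at the transition state. Counting both forming bonds, the mean share of their change in bond order that the two forming bonds have made at the transition state of the trifluoromethoxy member, 20%, is smaller than that at the transition state of the trimethylsilyl member, 26%. Where along the path does that place the saddle point? The transition state is early in both members.

And the other end of the path? The reaction energy in electronic energy between the minima at the two ends of the path at ωB97M-V/def2-TZVP//B3LYP-D3(BJ)/def2-SVP in the gas phase for the trimethylsilyl member, -63.2 kcal/mol, is higher than that for the trifluoromethoxy member, -78.5 kcal/mol.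

One more pair of barriers belongs on the board. We write down a barrier of 10.5 kcal/mol in electronic energy above the complex of the two partners at B3LYP-D3(BJ)/def2-SVP in the gas phase for the trimethylsilyl member. Beside it we put a barrier of 14.0 kcal/mol in electronic energy above the complex of the two partners at B3LYP-D3(BJ)/def2-SVP in the gas phase for the trifluoromethoxy member.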